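At the reactant end of the path every bond stands as drawn on the left of the reaction: `C[C:7]#[N+:5][C-:10](c1ccccc1F)[CH:2]=[C:6](C)[CH3:8]>>C/[CH:7]=[N:5]/[C:10](c1ccccc1F)=[CH:2]\[C:6](C)=[CH2:8]`. As drawn, from left to right, this step is a [1,6] shift of hydrogen from a methyl group, cis to the dipole on the far carbon of the vinyl group, to the nitrile carbon of a C-vinyl nitrile ylide, giving a 2-azatriene. On the left, C7 carries a methyl group and is joined by a triple bond to N5, which bears the formal positive charge. N5 is bonded to C10, which bears the formal negative charge and an ortho-fluorophenyl ring. C10 also holds C2, and C2 is joined by a double bond to C6. C6 bears two methyl groups; C8 is the carbon of one of them, and H8 is one of the hydrogens on C8. On the right, the former H8 stands on C7, and C8 is a methylene end.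

One bond forms, H8-C7, and one breaks, H8-C8. In the drawing, C8-C6 rises to a double bond, C2-C10 rises to a double bond, C6-C2 drops to a single bond, and N5-C7 drops from a triple to a double bond. The chain of N5, C10, C2, C6 and C8 runs through the molecule: on the left C2 and C6 share a double bond, and on the right C10 and C2 share one, as do C6 and C8. The fluorine-bearing ring and the remaining methyl groups are drawn alike on both sides.

For the numbers that come next, here the level is B3LYP-D3(BJ)/def2-SVP in the gas phase, energies are told in electronic energy and a barrier is measured from the minimum at the reactant end of the path, save where something else is named. Charges are IAO charges and bond orders are Wiberg bond orders in the IAO basis. The atoms to read along the path are H8, C7 and C8, through the bonds H8-C7 and H8-C8. Once 1% of the stretch of the path in which the bonds change lies behind, the electronic energy at B3LYP-D3(BJ)/def2-SVP in the gas phase has come to 4.0 kcal/mol above the minimum at the reactant end of the path; H8-C7 measures 2.08 Å (bond order 0.05), H8-C8 measures 1.12 Å (0.89). H8 is the atom that passes from C8 to C7 in the drawing. The path runs in one stage.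

How high is the barrier of this step? The calculation finds a 10.4 kcal/mol barrier above the minimum at the reactant end of the path, in electronic energy at B3LYP-D3(BJ)/def2-SVP in the gas phase. Beside it stands a 14.1 kcal/mol barrier above the minimum at the reactant end of the path, in electronic energy at ωB97M-V/def2-TZVP//B3LYP-D3(BJ)/def2-SVP in the gas phase.

How far have the two bonds to H8 changed at the transition state? At the transition state the two forming and breaking bonds stand, on average, at 43% of their change in bond order; under 40% counts as early and over 60% as late, so it is central; the per cent of the stretch measures something else, the place on the way. Where on the path does the transition state lie? The transition state lies at 55% of the stretch of the path in which the bonds change. The bonds to read at that point are again H8-C7 and H8-C8. Once 55% of the stretch of the path in which the bonds change lies behind, the electronic energy at B3LYP-D3(BJ)/def2-SVP in the gas phase has come to 10.4 kcal/mol above the minimum at the reactant end of the path; H8-C7 measures 1.43 Å (bond order 0.39), H8-C8 measures 1.31 Å (0.53).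

The path goes on beyond the point at 55% of that stretch: the energy there is still 27.2 kcal/mol above the minimum at the product end of the path. The calculation gives a reaction energy of -16.8 kcal/mol between the minima at the two ends of the path, in electronic energy at B3LYP-D3(BJ)/def2-SVP in the gas phase.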